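Which bonds have to be made and broken, atom label by atom label, in `C[CH2:8][OH:3].C[C@H](c1ccncc1)[CH:1]=[O:4]>>C[CH:8]=[O:3].C[C@H](c1ccncc1)[CH2:1][OH:4]`? The step drawn here, read from left to right, is an uncatalysed transfer of two hydrogens from an alcohol to a carbonyl group. Start with the alcohol, ethanol, `C[CH2:8][OH:3]`. Its carbon C8 carries a methyl group, the oxygen O3 and two hydrogens, one of them H8, and O3 carries H3. What does it meet? The aldehyde `C[C@H](c1ccncc1)[CH:1]=[O:4]`, whose carbon C1 carries one hydrogen, a double bond to O4 and a neighbouring stereocentre. That stereocentre bears a methyl group, a hydrogen and a pyridine ring, a six-membered ring with one nitrogen, joined through the carbon across the ring from that nitrogen. Now the hydrogens: H8-C8 breaks, H8 passes to C1, and H8-C1 forms. O3-H3 breaks, H3 passes to O4, and H3-O4 forms. What becomes of the two carbon-oxygen bonds? C8-O3 rises to a double bond, which gives acetaldehyde, `C[CH:8]=[O:3]`. C1-O4 drops to a single bond, which gives `C[C@H](c1ccncc1)[CH2:1][OH:4]`, where C1 carries two hydrogens and O4 carries the former H3. The zero of every barrier is the separated molecules; barriers are told in electronic energy, at B3LYP-D3(BJ)/def2-SVP; no structure was relaxed in a solvent model: each such model acts on the gas-phase geometries as they are. The barrier of this step is 18.9 kcal/mol in the gas phase, 20.9 kcal/mol in a conductor-like polarizable continuum model of acetonitrile; the shift with the change of medium is +2.0 kcal/mol. Looking at all 249 counted steps of this class, eight of ten shifts lie from +1.7 kcal/mol to +3.0 kcal/mol, around a median of +2.4 kcal/mol; this step, itself counted, lies within that span. If a further step of this class is in question, the class's rule gives that step's barrier in the conductor-like model of acetonitrile as the one in the gas phase plus 2.4 kcal/mol; the margin that goes with the estimate is 0.7 kcal/mol, the farthest that the span runs from its median; such a margin leaves the continuum model's own error aside. With this step's own numbers the rule reads 18.9 kcal/mol plus 2.4 kcal/mol, or 21.3 kcal/mol; the calculation in the conductor-like model of acetonitrile gives 20.9 kcal/mol; the two lie 0.4 kcal/mol apart, inside the margin; without the 2.4 kcal/mol of the rule the gap is 2.0 kcal/mol. With the geometries unchanged, a better level, ωB97M-V/def2-TZVP, gives this step a gas-phase barrier of 26.8 kcal/mol.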